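Start with the drawings: `N=[C:14]=[CH:1][CH:9]=[CH2:2].N=[CH2:7]>>[H]\N=[CH:7]/[C:14](=N/[H])/[CH:1]=[CH:9]\[CH3:2]` is the first reaction, and `C[C:5](C)=[NH:13].C[C:8](=O)[NH2:4]>>C[C:8](=O)[NH:13][C:5](C)(C)[NH2:4]` is the second reaction. Which barrier stands higher, the one for methanimine passing a hydrogen to a vinyl ketenimine while its carbon bonds to that chain, or the one for acetamide handing its amino group to acetone imine, and what happens to the gap between them on the way from electronic energy to free energy?

Take the ketenimine reaction one atom at a time. The chain `N=[C:14]=[CH:1][CH:9]=[CH2:2]` runs from a nitrogen bearing one hydrogen through C14, C1 and C9 to C2. C14 has double bonds on both sides, one to that nitrogen and one to C1: that unit is the ketenimine. C1 and C9 each carry one hydrogen, and C9 has a double bond to C2, the methylene end. Its partner `N=[CH2:7]` is methanimine: C7 with a double bond to nitrogen and two hydrogens, one of which is H7.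

Now the bookkeeping. Two bonds form here. C14-C7 is the new carbon-carbon bond, and it ties the imine carbon to the ketenimine carbon. C2-H7 forms at the methylene end. C7-H7 breaks, so H7 has left the imine carbon for C2. C14-C1 drops to a single bond, C1-C9 rises to a double bond and C2-C9 drops to a single bond. At the transition state the reacting atoms form a ring of six: C2, C9, C1, C14, C7 and H7. What comes out is `[H]\N=[CH:7]/[C:14](=N/[H])/[CH:1]=[CH:9]\[CH3:2]`. It has a methyl group where the methylene end stood, an alkene between C1 and C9, and two imine groups on neighbouring carbons, C14 and C7. The ketenimine unit is gone. Both nitrogens stay doubly bonded to the carbons they started on.

Turn to the acetamide reaction. `C[C:5](C)=[NH:13]` is acetone imine: C5 carries two methyl groups and a double bond to N13, and N13 bears one hydrogen. `C[C:8](=O)[NH2:4]` is acetamide: C8 carries a methyl group, a carbonyl oxygen and the amino nitrogen N4, which bears two hydrogens. Two bonds form here as well, C5-N4 and N13-C8, and one breaks, C8-N4. C5-N13 drops to a single bond. At the transition state the reacting atoms form a ring of four: C5, N13, C8 and N4. In plain words, N4 walks from the carbonyl carbon to the imine carbon, and N13 takes its old seat on the carbonyl carbon. What comes out is `C[C:8](=O)[NH:13][C:5](C)(C)[NH2:4]`. C8 is still an amide carbon with its methyl group and its oxygen, now tied to N13. C5 ends with four single bonds, to two methyl groups, to N13 and to N4. The imine is gone, and a free amino group stands on C5.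

Laid side by side, the two drawings share a few things. Each has an imine going in, and each has an atom that leaves one carbon for another: a hydrogen in the ketenimine reaction, an amino nitrogen in the acetamide reaction. Each ends in an open chain, with no ring in the product. The differences are plain as well. The ketenimine reaction builds a carbon-carbon bond and keeps its imine groups, while the acetamide reaction builds carbon-nitrogen bonds and uses up its imine. One drawing holds carbon, nitrogen and hydrogen alone; the other also holds an oxygen, which stays on its carbon throughout. The reacting atoms close a ring of six in one and a ring of four in the other.

Look at the atoms that change partners: in the first reaction a hydrogen is among the atoms whose bonds form or break, in the second reaction none is; both start from two molecules and end as one; the two are paired because their electronic barriers lie within 5.0 kcal/mol, their heavy atoms within three, they share no molecule and are not of one class. In the ketenimine drawing the bonds to hydrogen that change are C7-H7 and C2-H7. In the acetamide drawing the hydrogens on N4 and N13 stay on their nitrogens from start to finish.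

Each barrier is counted from the separated molecules; all stand at ωB97M-V/def2-TZVP on geometries from B3LYP-D3(BJ)/def2-SVP in the gas phase. Temperature 298.15 K; zero-point and thermal terms from a frequency calculation at B3LYP-D3(BJ)/def2-SVP.

From electronic energy to free energy, the first reaction's barrier in kcal/mol reads 41.0 (electronic energy), 41.3 (zero-point energy added), 39.9 (enthalpy), 53.3 (free energy, harmonic, 1 atm), 51.4 (free energy, low modes after Grimme, 1 M).

For the second reaction, in kcal/mol: 45.8 in electronic energy, 47.4 with zero-point energy, 46.1 as an enthalpy, 61.6 as a free energy (harmonic, 1 atm), 59.3 as a free energy (low modes after Grimme, 1 M).

At 298.15 K a move of the standard state from 1 atm to 1 M takes 1.9 kcal/mol (RT ln 24.46) off both free-energy barriers: two molecules become one saddle point in each reaction. What is left of the last step once the standard state is set aside, about 0.0 in the first reaction and about -0.5 kcal/mol in the second, is the low modes' treatment after Grimme.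

In electronic energy the second reaction's barrier is the higher by 4.8 kcal/mol, in free energy (low modes after Grimme, 1 M) by 7.9 kcal/mol: the gap has grown by 3.1 kcal/mol. Zero-point energy gives -1.3, the step to enthalpy -0.1, the step to free energy -2.1 and the last step +0.4 kcal/mol to the first reaction's barrier less the second's; a plus raises the first reaction's barrier against the second's. The largest of the four parts is that of the step to free energy; that step leads in 42 of every 100 pairs of this kind (a hydrogen at the changing bonds in one reaction alone; both from two molecules to one) chosen as this one is, computed alike, in which one step leads at all. Going from enthalpy to free energy (harmonic, 1 atm) moves the second reaction's barrier by +15.5 and the first reaction's by +13.4 kcal/mol: the second reaction's step is the higher by 2.1 kcal/mol. Of the first reaction's step of +13.4 kcal/mol from enthalpy to free energy (harmonic, 1 atm), translation gives +10.4, rotation +4.6, the vibrations -1.6 kcal/mol. The second reaction's step from enthalpy to free energy (harmonic, 1 atm), +15.5 kcal/mol, by its parts: +10.7 from translation, +6.0 from rotation, -1.2 kcal/mol from vibrations. 1.7 kcal/mol of what lies between the two steps comes from the motion of whole molecules (translation and rotation); in the vibrations the two steps differ by 0.5 kcal/mol or less; in 82 of 100 pairs of this kind in which this step leads the larger of the two differences comes from the motion of whole molecules. The zero-point step is the lower where a hydrogen is among the atoms whose bonds form or break, as in 67 of 100 pairs of this kind; here every pair of the kind is counted, whichever step leads, and only the two zero-point steps are compared.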